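`Clc1ccc([N:6]=[N+:1]=[N-:3])cc1.CO[CH:2]=[CH2:9]>>CO[C@H:2]1[N:6](c2ccc(Cl)cc2)[N:1]=[N:3][CH2:9]1`

`Clc1ccc([N:6]=[N+:1]=[N-:3])cc1.C[CH:2]=[CH2:9]>>C[C@H:2]1[N:6](c2ccc(Cl)cc2)[N:1]=[N:3][CH2:9]1`

Taken from left to right as drawn, each of the two reactions is a 1,3-dipolar cycloaddition of an azide to an alkene.

Both the methoxy member and the methyl member have the same azide on the left-hand side: a chain of three nitrogen atoms, N6, N1 and N3, with a chlorophenyl ring on N6, a formal positive charge on N1 and a formal negative charge on N3. Beside it in each case stands an alkene, with its double bond C2-C9 between a substituted carbon, C2, and a methylene end, C9. On the right-hand side of each reaction stands one molecule, a five-membered ring of N6, N1, N3, C9 and C2, with no formal charges. Two bonds are new on that side: N6-C2 and N3-C9. No pair of atoms bonded on the left-hand side comes apart. N6-N1 drops to a single bond, and C2-C9 drops to a single bond. The one group changed is the group on C2: a methoxy group, bonded through its oxygen, in the methoxy member, and a methyl group in the methyl member. On both sides of both reactions this group sits directly on C2, an atom whose bonds change: on the left-hand side on an alkene carbon, on the right-hand side on the ring carbon bonded to N6 and C9.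

Right-hand side less left-hand side, taken between the separate, relaxed molecules of the two sides: that is either member's reaction energy; lower means further towards the negative; at 1.0 kcal/mol or less apart, two reaction energies are too close to call; the reaction energies compared are electronic ones, from the single level B3LYP-D3(BJ)/def2-SVP; structures are not part of the comparison: reactants and products are the gas-phase ones in both media.

In the gas phase, -28.5 kcal/mol is computed as the reaction energy of the methoxy member, -28.6 kcal/mol as that of the methyl member; neither is named as the lower, since 0.1 kcal/mol is too close to call.

The methoxy member has a reaction energy of -29.7 kcal/mol in a conductor-like polarizable continuum model of acetonitrile, the methyl member one of -31.0 kcal/mol, so that the methyl member lies 1.3 kcal/mol lower.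

The difference, the methyl member's reaction energy less the methoxy member's, is what a formal exchange would cost or give: the methyl member's reaction forwards together with the methoxy member's backwards.

The methoxy member's reaction energy shifts by -1.2 kcal/mol between the gas phase and the conductor-like model of acetonitrile; the methyl member's shifts by -2.4 kcal/mol; that takes the difference from -0.1 kcal/mol to -1.3 kcal/mol: a change of 1.2 kcal/mol.

Within the class (837 counted pairs from 758 reactions), this change of medium shifts a reaction energy by 1.0 kcal/mol and the difference within a pair by 0.5 kcal/mol, median sizes; in eight pairs out of ten the difference changes by at most 1.3 kcal/mol; ranking is possible in the gas phase for 574 pairs: in the conductor-like model of acetonitrile the ranking comes out the same in 505, opposite in 8, too close to call in 61; the pairs counted for the class include this pair.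

In the case of one more pair from this class, take the difference in the conductor-like model of acetonitrile to be its value in the gas phase: within 1.3 kcal/mol of that value eight times out of ten; the lower member stays the lower in 505 of 574 pairs that can be ranked; for a single reaction energy the median shift is 1.0 kcal/mol: at least twice a difference's 0.5 kcal/mol; the accuracy of the continuum model is not what these counts test.

For this pair the rule is off by 1.2 kcal/mol, a miss within the 1.3 kcal/mol that covers eight pairs in ten; the call is too close in the gas phase; in the conductor-like model of acetonitrile the lower reaction energy belongs to the methyl member.

How often such an estimate holds was counted on some computed cases of the class; for further cases it may hold less often.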